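What is the barrier of the step `CC(=O)c1ccc(-c2ccc(-[c:9]3[n:3][s:6][c:1](=O)[o:8]3)o2)cc1>>CC(=O)c1ccc(-c2ccc([C:9]#[N+:3][S-:6])o2)cc1.O=[C:1]=[O:8]` in two kinds of calculation, where does it stand among steps of its class, and what allowance does a next step of that class need?

On the reacting side, C9 carries a furan ring, attached through one of the two furan carbons next to the furan oxygen. The other of those furan carbons carries a benzene ring, and an acetyl group sits opposite that attachment on the benzene ring. C1 carries a carbonyl oxygen outside the ring. N3, S6 and O8 carry no substituent, each having only its two ring neighbours. The step drawn here, read from left to right, is a loss of carbon dioxide from a 1,3,4-oxathiazol-2-one to a nitrile sulfide.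

The heterocycle of the reactant is a five-membered ring of three heteroatoms and two carbons. Going round it, C9 is joined to N3, N3 to S6, S6 to C1, C1 to O8, and O8 back to C9. The furan, the benzene ring and the acetyl group keep all their bonds through the step, and N3 stays joined to S6.

Two bonds break: C9-O8 and S6-C1. These two breaks divide the ring into two fragments, one holding C1 and O8 and the other holding C9, N3 and S6. C1-O8 rises to a double bond, which gives C1 two doubly bonded oxygens in carbon dioxide. In the other product, C9 keeps the furan ring and is triply bonded to N3. N3 bears a formal positive charge, and S6, now a terminal atom, bears a formal negative charge.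

Gas phase, electronic energies, barriers from the reactant at its lowest located minimum; the geometries come from B3LYP-D3(BJ)/def2-SVP. This step's barrier is 35.6 kcal/mol at B3LYP/def2-SVP and 35.3 kcal/mol at B3LYP-D3(BJ)/def2-SVP: it moves by -0.3 kcal/mol. For that change the class's median is -0.2 kcal/mol over 97 steps computed alike; eight of ten lie between -0.4 kcal/mol and -0.1 kcal/mol; this step lies inside that span. A small median move, -0.2 kcal/mol: on a next step of this class computed alike allow for 0.2 kcal/mol around the barrier at B3LYP/def2-SVP with the median added: so near the sum came to the barrier at B3LYP-D3(BJ)/def2-SVP in eight of ten or more of these steps. On this step itself 35.6 kcal/mol with the median added gives 35.4 kcal/mol, 0.1 kcal/mol from the 35.3 kcal/mol at B3LYP-D3(BJ)/def2-SVP: within that allowance. On the same geometries the more reliable ωB97M-V/def2-TZVP gives this step a barrier of 43.7 kcal/mol.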